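`C=[C:5]=[CH:8][CH:2](N)[CH2:7][CH3:9]`

To make C5-H9 and to break C9-H9 and C2-C7 is the task of the step `C=[C:5]=[CH:8][CH:2](N)[CH2:7][CH3:9]>>C=[CH:5]/[CH:8]=[CH:2]\N.[CH2:9]=[CH2:7]`: what happens at these atoms, and what barrier does the step carry? A carbon-hydrogen bond forms, a carbon-carbon bond breaks, a carbon-hydrogen bond breaks, two carbon-carbon single bonds become double bonds and a carbon-carbon double bond becomes a single bond: this pattern the step shares with the other members of its class, steps that start from one molecule, all from two public data sets, all recomputed alike. The class takes in which changing bonds share an atom and leaves out all else in a structure; in size the members go up to 10 non-hydrogen atoms. The reactant `C=[C:5]=[CH:8][CH:2](N)[CH2:7][CH3:9]` is an open chain of six carbon atoms. An unlabelled methylene end carries a double bond to C5, and C5 carries a second double bond to C8, so both double bonds of this allene meet at C5, which bears no hydrogen. C8 bears one hydrogen and a single bond to C2. C2 bears one hydrogen and the amino group, and its remaining single bond leads to the methylene carbon C7. C7 is bonded to the methyl carbon C9, and H9 is one of the three hydrogens on C9. C5-H9 forms, C9-H9 breaks and C2-C7 breaks. C7-C9 rises to a double bond, C2-C8 rises to a double bond, and C8-C5 drops to a single bond. At the saddle point the reacting atoms form a ring of six atoms. Two molecules come out: ethene `[CH2:9]=[CH2:7]`, built from C7 and C9, and the amino diene `C=[CH:5]/[CH:8]=[CH:2]\N`, in which C5 now bears the former H9 and the new double bond C2-C8 is drawn cis, with C5 and the amino group on the same side. Geometries from B3LYP-D3(BJ)/def2-SVP; on them electronic energies in the gas phase, barriers from the minimum at the reactant end of the path. -1.5 kcal/mol: by so much this step's barrier moves from B3LYP/def2-SVP, 53.0 kcal/mol, to B3LYP-D3(BJ)/def2-SVP, 51.5 kcal/mol. Of its class 50 steps are computed alike: for them that move has a median of -1.0 kcal/mol, and eight of ten lie between -1.5 kcal/mol and -0.2 kcal/mol: this step lies at the lower edge of that span. Take the barrier at B3LYP/def2-SVP of a next step computed alike and add the median of its class; the barrier at B3LYP-D3(BJ)/def2-SVP should lie within 0.8 kcal/mol of that: the sum lay that near in eight of ten or more of the steps counted. 1.5 kcal/mol is this step's miss with nothing added, 0.5 kcal/mol its miss with the median added (53.0 kcal/mol gives 52.0 kcal/mol, against 51.5 kcal/mol at B3LYP-D3(BJ)/def2-SVP); the second is within the allowance. This step is one of the 50 steps counted.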